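I start at the reactant end, where no bond has started to change. I write the reaction down: `C/[CH:5]=[CH:1]/[CH:3]=[CH:8]\[C:9](c1ccncc1)=[C:7]=O>>C[C@H:5]1[CH:1]=[CH:3][CH:8]=[C:9](c2ccncc2)[C:7]1=O`. The step drawn here, read from left to right, is a six-electron ring closure of a dienylketene to a cyclohexa-2,4-dienone.

I read the left side atom by atom. C5 carries the methyl group and is double-bonded to C1. C1 is singly bonded to C3. C3 is double-bonded to C8. C8 is singly bonded to C9. C9 carries the pyridine ring and is double-bonded to C7. C7 is double-bonded to oxygen. That end of the chain is the ketene.

Now the right side. C7 and C5 are bonded there, so a ring closes. The drawn product has a six-membered ring. Its atoms are C5, C1, C3, C8, C9 and C7. C5 still carries the methyl group, C9 still carries the pyridine ring, and C7 is now a ring carbonyl carbon.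

I do the bookkeeping, one bond at a time. C7-C5 forms; it is the one new bond. C1-C5 drops to a single bond. C8-C3 drops to a single bond. C7-C9 drops to a single bond. C3-C1 rises to a double bond. C9-C8 rises to a double bond. The carbon-oxygen bond on C7 is drawn double on both sides. The pyridine ring is drawn alike on both sides. I take C7-C5 as the distance to track.

Now I need numbers. What follows is electronic energy at B3LYP-D3(BJ)/def2-SVP in the gas phase wherever nothing else is named, with each barrier counted from the minimum at the reactant end of the path. The bond orders are of Wiberg's kind, in the IAO basis.

C7 and C5 are the atoms to look at: at 1% of the stretch of the path in which the bonds change the electronic energy at B3LYP-D3(BJ)/def2-SVP in the gas phase is 2.0 kcal/mol above the minimum at the reactant end of the path, with C7-C5 at 2.57 Å (bond order 0.08).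

Where does the transition state lie? The transition state comes at 42% of the stretch of the path in which the bonds change.

How high is the barrier? The calculation gives a barrier of 4.5 kcal/mol in electronic energy above the minimum at the reactant end of the path at B3LYP-D3(BJ)/def2-SVP in the gas phase. Beside it stands a barrier of 8.7 kcal/mol in electronic energy above the minimum at the reactant end of the path at ωB97M-V/def2-TZVP//B3LYP-D3(BJ)/def2-SVP in the gas phase.

Is this transition state early or late? Judged by how far the bond change has come at the transition state, 26% (under 40% early, over 60% late), the transition state is early; the per cent of the stretch says where it lies on the way, which is another measure.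

Along the path the bonds change in one stage.

Where does C7-C5 reach the midpoint of its change? C7-C5 reaches half of its change at 58% of the stretch of the path in which the bonds change.

I go on along the path and look at C7-C5 once more: at 98% of the stretch of the path in which the bonds change the electronic energy at B3LYP-D3(BJ)/def2-SVP in the gas phase is 18.2 kcal/mol below the minimum at the reactant end of the path, with C7-C5 at 1.63 Å (bond order 0.90). At 98% of that stretch the path is not yet at its end: the energy there lies 11.0 kcal/mol above the minimum at the product end of the path. The step has a reaction energy of -29.2 kcal/mol in electronic energy between the minima at the two ends of the path at B3LYP-D3(BJ)/def2-SVP in the gas phase.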